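What can be read off the drawing before any number is asked for? The reactant is `[H]/N=[CH:9]\[C:8](N)=[CH:6]\C`. C9 bears the imine nitrogen and the hydrogen H9. C8 bears the amino group and is bonded to both C9 and C6. C6 bears one hydrogen and the methyl group, and it is drawn with a double bond to C8.

Which bonds change in each channel? Channel 2 gives `C[CH2:6][C:8](N)=[C:9]=N`. C9-H9 breaks and C6-H9 forms. C8-C6 drops to a single bond and C8-C9 rises to a double bond, so that C9 stands in the product between two double bonds and C6 belongs to an ethyl group. Channel 1 gives `[H]/N=[C:9]1/[CH:8](N)[CH:6]1C`. There too C9-H9 breaks, but now C8-H9 forms and C9-C6 closes, while C8-C6 drops to a single bond. The product holds a three-membered ring of carbon atoms, with the imine nitrogen doubly bonded to one ring carbon from outside. In each channel the reacting atoms form a ring of four atoms at the transition state.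

What would one expect from the structures alone? The forecaster reasoned that channel 2 asks only for the transfer of one hydrogen, with nothing else to be built or broken. It thought that the amino group would support the cumulated product. The forecaster argued that channel 1 should combine a hydrogen migration with the bending of the carbon chain into a small ring. It reasoned that this product would sit high above the reactant, and that the transition state would inherit a share of that. The forecaster expected that channel 2 would have the lower barrier, with a clear gap to channel 1.

An energy needs its convention: unless something else is named, an energy here is an electronic energy at B3LYP-D3/TZVP in the gas phase, and a barrier is counted from the reactant as the data set optimised it on its own. The energies are the RGD1 data set's own, at B3LYP-D3/TZVP; the set assigned each saddle point to its reaction with a trained classifier and reports no path followed from any of them at a DFT level; bond orders and charges are ours, at B3LYP-D3(BJ)/def2-SVP on the data set's geometries. On which barrier stands where: the blind forecast that channel 2 would have the lower barrier holds: the barrier in electronic energy at B3LYP-D3/TZVP in the gas phase (above the reactant as the data set optimised it on its own) on channel 1, 88.9 kcal/mol, is higher than that on channel 2, 68.8 kcal/mol. As for the size of the gap, the blind forecast of 15.0 kcal/mol for the gap by which channel 2 would lie below the other, both barriers taken in electronic energy at B3LYP-D3/TZVP in the gas phase (above the reactant as the data set optimised it on its own), came out 5.1 kcal/mol too small.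

What does each saddle point look like? For the hydrogen shift, C6-H9 at the transition state of channel 2, 1.47 Å, and C9-H9, 1.46 Å, are about the same. A length alone does not tell a bond's share of its change, and that needs a definition: the bond orders are of Wiberg's kind, in the IAO basis, at B3LYP-D3(BJ)/def2-SVP on the data set's geometries. On that scale C6-H9 stands at 48% of its change in bond order at the transition state of channel 2, and C9-H9 stands at 54% of its change in bond order.

The ring closure has three bonds to ask about. Its optimised saddle point shows C8-H9 at 1.60 Å and C9-C6 at 1.62 Å and C9-H9 at 1.23 Å at the transition state of channel 1. For the two bonds to hydrogen, C9-H9 stands at 40% of its change in bond order, and C8-H9 stands at 28% of its change in bond order. For the new carbon-carbon bond, C9-C6 stands at 81% of its change in bond order. How do these stand against one another? At the transition state of channel 1, C9-C6 is further along than C8-H9, and at the transition state of channel 1, C9-H9 is less advanced than C9-C6. On the position of each saddle point between its two sides, the transition state is central in both channels.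

Where do the products stand? The reaction energy in electronic energy at B3LYP-D3/TZVP in the gas phase (between the molecules of the two sides, each as the data set optimised it on its own) on channel 1, 30.1 kcal/mol, is higher than that on channel 2, 14.9 kcal/mol.

What can be said of the outcome? No winner is named among these channels: the data set holds further channels from this reactant that are not told here. Between the two told, the barrier in electronic energy at B3LYP-D3/TZVP in the gas phase (above the reactant as the data set optimised it on its own) of channel 2 lies 20.1 kcal/mol below that of channel 1.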